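`C=C[N:3]([NH2:8])[CH:5](C)[OH:4]`

Three bonds have to be dealt with. O4-H8 forms, while C5-O4 breaks and N8-H8 breaks. That can be read straight off `C=C[N:3]([NH2:8])[CH:5](C)[OH:4]>>[H]/[N:8]=[N+:3](\C=C)[CH-:5]C.[OH2:4]`. In the reactant `C=C[N:3]([NH2:8])[CH:5](C)[OH:4]`, N3 carries three groups: a vinyl group, the amino nitrogen N8 with its hydrogen H8, and the carbon C5, which bears a methyl group and the hydroxyl oxygen O4. H8 passes from N8 to O4, O4 leaves C5, and water `[OH2:4]` departs. What remains is `[H]/[N:8]=[N+:3](\C=C)[CH-:5]C`, drawn with a positive formal charge on N3, a negative one on C5 and a double bond from N8 to N3.

What does the saddle point look like? The reacting atoms there form a ring of five atoms: N3, C5, O4, H8 and N8. The saddle point and the minima on both sides of it were optimised at B3LYP-D3(BJ)/def2-SVP, and every other level named below is a single point on those structures.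

Before any number can be trusted, a sceptic has to ask what exactly it counts. A word on conventions comes before the energies: barriers are counted from the minimum at the reactant end of the path; unless something else is named they are given in electronic energy, in the gas phase, at B3LYP-D3(BJ)/def2-SVP.

How high is the climb to this ring, and how much does the answer depend on the level that is asked? Here is what the calculation returns: keeping the structures of the saddle point and of the minima on both sides as B3LYP-D3(BJ)/def2-SVP gave them, the barrier in electronic energy above the minimum at the reactant end of the path in the gas phase is 51.0 kcal/mol at B3LYP-D3(BJ)/def2-SVP, 51.4 kcal/mol at B3LYP/def2-SVP, 55.1 kcal/mol at M06-2X/def2-TZVP and 54.3 kcal/mol at ωB97M-V/def2-TZVP.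

The products are drawn with separated charges, and that raises a second question. Where does the far end of the path lie against the near end? The geometry's own level yields a reaction energy of 34.1 kcal/mol in electronic energy between the minima at the two ends of the path at B3LYP-D3(BJ)/def2-SVP in the gas phase. Leaving out the dispersion term, one obtains a reaction energy of 33.6 kcal/mol in electronic energy between the minima at the two ends of the path at B3LYP/def2-SVP//B3LYP-D3(BJ)/def2-SVP in the gas phase. The third level in the row returns a reaction energy of 35.7 kcal/mol in electronic energy between the minima at the two ends of the path at M06-2X/def2-TZVP//B3LYP-D3(BJ)/def2-SVP in the gas phase. The fourth has a reaction energy of 36.0 kcal/mol in electronic energy between the minima at the two ends of the path at ωB97M-V/def2-TZVP//B3LYP-D3(BJ)/def2-SVP in the gas phase.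

What remains to be known is how each level stands against the one that found the structures, taken in the same order. On the dispersion term alone, at B3LYP-D3(BJ)/def2-SVP, in electronic energy, the D3(BJ) dispersion term moves the barrier, counted from the minimum at the reactant end of the path, by 0.3 kcal/mol, which counts as about the same. Next in the row, going from B3LYP-D3(BJ)/def2-SVP to M06-2X/def2-TZVP//B3LYP-D3(BJ)/def2-SVP, in electronic energy in the gas phase, raises the barrier, counted from the minimum at the reactant end of the path, by 4.1 kcal/mol. For the remaining level, going from B3LYP-D3(BJ)/def2-SVP to ωB97M-V/def2-TZVP//B3LYP-D3(BJ)/def2-SVP, in electronic energy in the gas phase, raises the barrier, counted from the minimum at the reactant end of the path, by 3.2 kcal/mol.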